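Which bonds have to be made and broken in `O[c:8]1[n:6]o[cH:3][cH:1]1>>O[C:8]1=[CH:1][C@@H:3]2O[N:6]12`, and what becomes of N6-C3, C3-C1, C8-C1 and C8-N6?

A carbon-nitrogen bond forms, an aromatic carbon-carbon bond becomes a double bond, an aromatic carbon-carbon bond becomes a single bond, an aromatic carbon-nitrogen bond becomes a single bond, an aromatic carbon-oxygen bond becomes a single bond and an aromatic nitrogen-oxygen bond becomes a single bond: this step and the other members of its class, steps that start from one molecule, taken from two public data sets and computed anew, share this pattern of bonds. Membership goes by the changing bonds and by which of them share an atom, not by what else the molecule bears; the largest member has 10 non-hydrogen atoms.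

Let us read the drawing atom by atom. The reactant is a single five-membered aromatic ring, with C8, N6, the ring oxygen, C3 and C1 in that sequence round it. C8 bears the hydroxyl group, C3 and C1 bear one hydrogen each, and N6 bears none. N6 and C3 are each bonded to the ring oxygen and have no bond to each other.

The one bond that forms is N6-C3, across the ring. C3-C1 drops to a single bond, C8-C1 rises to a double bond, and C8-N6 drops to a single bond. The carbon-oxygen and nitrogen-oxygen bonds at the ring oxygen become single bonds as well.

The product is bicyclic: the new bond divides the five-membered ring into a three-membered ring of N6, C3 and the oxygen and a four-membered ring of N6, C3, C1 and C8, and the two rings share N6-C3. N6 now bears three single bonds, to the oxygen, C3 and C8, and C3 is a stereocentre bearing its hydrogen, the oxygen, N6 and C1.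

In this class one molecule passes through the saddle point; its barriers here are measured from the minimum at the reactant end of the path, at B3LYP-D3(BJ)/def2-SVP, on that level's own geometries and harmonic frequencies, the gas ideal at 1 atm, 298.15 K. The Gibbs free energy of activation is the electronic barrier plus the changes in zero-point energy and thermal enthalpy, plus the entropy term, which is minus the temperature times the change in entropy. This step's barrier: 96.8 kcal/mol in electronic energy, 93.3 kcal/mol in free energy; the correction is -3.5 kcal/mol. By itself the entropy term is -0.4 kcal/mol: on one molecule's way to the saddle point, translation and nearly all rotation stay as they were. Four in five of 32 counted steps of the class show a correction from -4.0 kcal/mol to -2.4 kcal/mol, median -3.5 kcal/mol; this step's correction lies inside that range. To estimate a further step of this class, take 3.5 kcal/mol off its electronic barrier and expect to be within 1.1 kcal/mol, as for at least four in five counted steps. 96.8 kcal/mol less 3.5 kcal/mol leaves 93.3 kcal/mol; computed: 93.3 kcal/mol; the gap, 0.0 kcal/mol, lies inside the margin.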